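`CC[N-:8]/[N+:2](C)=[N:3]/C.CO[CH:5]=[CH2:4]`

Five atoms make up the ring in which the bonds change: N8, N2 and N3 of the azimine and C4 and C5 of the alkene. The step as drawn is `CC[N-:8]/[N+:2](C)=[N:3]/C.CO[CH:5]=[CH2:4]>>CC[N:8]1[N:2](C)[N:3](C)[CH2:4][C@H:5]1OC`. As drawn, from left to right, this step is a 1,3-dipolar cycloaddition of an azimine to an alkene. On the left, the azimine `CC[N-:8]/[N+:2](C)=[N:3]/C` is an open chain of three nitrogens. N8 carries an ethyl group and the formal negative charge. N2, the middle atom, carries a methyl group and the formal positive charge. N3 carries a methyl group and is joined to N2 by a double bond. The alkene `[CH2:4]=[CH:5]OC` has a methoxy group on C5, and C4 is its methylene end. On the right, `CC[N:8]1[C@H:5](OC)[CH2:4][N:3](C)[N:2]1C` holds a five-membered ring of three adjacent nitrogens and two carbons. Each nitrogen keeps its substituent, the methoxy group stays on C5, and C5 is a stereocentre as drawn. N8 and N2 bear no formal charge there.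

Two bonds form, N3-C4 and N8-C5. Each joins an end nitrogen of the azimine to a carbon of the alkene: N3 goes to the methylene end C4, and N8 goes to C5, the carbon with the methoxy group. N2 stays bonded to N3 and N8 and gains no bond to carbon. In the drawn structures, C4-C5 drops to a single bond, and N3-N2 drops to a single bond as well.

The path runs in one stage. Unless the sentence names something else, read every energy as electronic energy at B3LYP-D3(BJ)/def2-SVP in the gas phase and every barrier as measured from the complex of the two partners. Likewise, the bond orders are of Wiberg's kind, in the IAO basis and the charges are IAO charges. Along the path, the atoms to watch are N3 facing C4 and N8 facing C5. Once 3% of the stretch of the path in which the bonds change lies behind, the electronic energy at B3LYP-D3(BJ)/def2-SVP in the gas phase has come to 9.1 kcal/mol above the complex of the two partners; N3-C4 measures 2.56 Å (bond order 0.06), N8-C5 measures 2.77 Å (0.05).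

Where does the transition state lie? 49% of the stretch of the path in which the bonds change lies before the transition state. What separates N3 from C4 and N8 from C5 at that saddle point? Once 49% of the stretch of the path in which the bonds change lies behind, the electronic energy at B3LYP-D3(BJ)/def2-SVP in the gas phase has come to 22.9 kcal/mol above the complex of the two partners; N3-C4 measures 2.01 Å (bond order 0.47), N8-C5 measures 2.27 Å (0.35). How far have the two forming bonds come? Early or late is judged here by the bond orders: on average the two forming bonds have come 42% of their way at the transition state (early under 40%, late over 60%), which makes it central; the place on the way, in per cent of the stretch, is a second measure. The shape of this transition state is exo.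

How high does the saddle point stand? The calculation gives a 22.9 kcal/mol barrier at B3LYP-D3(BJ)/def2-SVP in the gas phase, in electronic energy, above the complex of the two partners and a 26.7 kcal/mol barrier at ωB97M-V/def2-TZVP//B3LYP-D3(BJ)/def2-SVP in the gas phase, in electronic energy, above the complex of the two partners.

Attention then returns to N3-C4 and N8-C5. Once 100% of the stretch of the path in which the bonds change lies behind, the electronic energy at B3LYP-D3(BJ)/def2-SVP in the gas phase has come to 11.6 kcal/mol below the complex of the two partners; N3-C4 measures 1.49 Å (bond order 0.98), N8-C5 measures 1.65 Å (0.86). At 100% of that stretch the path is not yet at its end: the energy there lies 8.5 kcal/mol above the minimum at the product end of the path. The step has a reaction energy of -20.1 kcal/mol at B3LYP-D3(BJ)/def2-SVP in the gas phase, in electronic energy, between the minima at the two ends of the path.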